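In `CC1([S@H+:8][SiH2-:2])CC1>>CC1([S:8][SiH3:2])CC1`, sulfur S8 stands on a carbon of a three-membered ring, a carbon that also bears a methyl group, and silicon Si2 stands on S8. As drawn, from left to right, this step is a shift of a hydrogen from sulfur to silicon in the Lewis adduct of a silylene with a single thiol molecule, the second half of the insertion into the S-H bond, computed in the gas phase. In the reactant S8 has three neighbours, namely that ring carbon, Si2 and H8, and it carries the positive formal charge. Si2 carries the negative formal charge and has S8 and two hydrogens as its neighbours. H8 passes from S8 to Si2: the S8-H8 bond breaks and the Si2-H8 bond forms, in the same step. In the product neither atom carries a formal charge: S8 has two neighbours, the ring carbon and Si2, and Si2 has four, S8 and three hydrogens, one of them the former H8. No structure was relaxed in a solvent model: each such model acts on the gas-phase geometries as they are; all barriers rest on electronic energies from B3LYP-D3(BJ)/def2-SVP; as its zero a barrier has the reactant at its lowest located minimum. For this step a barrier of 15.9 kcal/mol in the gas phase stands beside one of 20.4 kcal/mol in a conductor-like polarizable continuum model of acetonitrile: the change of medium shifts the barrier by +4.5 kcal/mol. Across the 141 steps counted in this class, the shifts centre on a median of +3.7 kcal/mol, with eight of ten inside +2.8 kcal/mol to +4.6 kcal/mol; this step, itself counted, lies within that span. If a further step of this class is in question, the barrier in the conductor-like model of acetonitrile is estimated as the one in the gas phase plus 3.7 kcal/mol, plus or minus 0.9 kcal/mol, the span's greatest distance from the median; such a margin leaves the continuum model's own error aside. With this step's own numbers the rule reads 15.9 kcal/mol plus 3.7 kcal/mol, or 19.6 kcal/mol, while the conductor-like model of acetonitrile gives 20.4 kcal/mol, a distance of 0.8 kcal/mol, inside the margin; without the 3.7 kcal/mol of the rule the gap is 4.5 kcal/mol.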